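`CC(=O)/[CH:5]=[N+:2](/C)[O-:4].COC(=O)O[CH:9]=[CH2:3]`

Exam question: what barrier does this step have at each level of theory on offer, and how far does each barrier lie from the one at the level where the geometry was found?

The bonds change in a ring of five atoms at the saddle point, namely C5, N2, O4, C9 and C3, and the reaction as drawn carries their labels: `CC(=O)/[CH:5]=[N+:2](/C)[O-:4].COC(=O)O[CH:9]=[CH2:3]>>COC(=O)O[C@H:9]1[O:4][N:2](C)[C@@H:5](C(C)=O)[CH2:3]1`. As drawn, from left to right, this step is a 1,3-dipolar cycloaddition of a nitrone to an alkene.

In `CC(=O)/[CH:5]=[N+:2](/C)[O-:4]`, C5 is doubly bonded to N2 and carries the acetyl group, while N2 bears a positive charge, a methyl group and O4 with its negative charge. In `COC(=O)O[CH:9]=[CH2:3]`, C3 is a methylene end doubly bonded to C9, and C9 carries the methoxycarbonyloxy group. Two bonds form: C5-C3 and O4-C9. C5-N2 drops to a single bond. C3-C9 drops to a single bond. The drawn product `COC(=O)O[C@H:9]1[O:4][N:2](C)[C@@H:5](C(C)=O)[CH2:3]1` has C9 bonded to O4 and C3, and C5 bonded to N2 and C3. The transition state is exo, with the acetyl carbonyl group s-trans to the reacting C5-N2 double bond.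

The saddle point and the minima on both sides were optimised at B3LYP-D3(BJ)/def2-SVP, and each other level is a single point on those geometries. The setting, unless another is named: electronic energy, B3LYP-D3(BJ)/def2-SVP, the gas phase, with a barrier measured from the separated molecules.

How high is the barrier for this pair of molecules? The calculation gives a barrier of 6.0 kcal/mol at B3LYP-D3(BJ)/def2-SVP in the gas phase, in electronic energy, above the separated molecules. The single points begin with a barrier of 14.9 kcal/mol at B3LYP/def2-SVP//B3LYP-D3(BJ)/def2-SVP in the gas phase, in electronic energy, above the separated molecules. Next comes a barrier of 4.8 kcal/mol at PBE0-D3(BJ)/def2-SVP//B3LYP-D3(BJ)/def2-SVP in the gas phase, in electronic energy, above the separated molecules. The third single point yields a barrier of 9.2 kcal/mol at M06-2X/6-311+G(d,p)//B3LYP-D3(BJ)/def2-SVP in the gas phase, in electronic energy, above the separated molecules. The fourth returns a barrier of 10.6 kcal/mol at ωB97M-V/def2-TZVP//B3LYP-D3(BJ)/def2-SVP in the gas phase, in electronic energy, above the separated molecules.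

What does the step as a whole release or cost? For the passage from the two reactants to the product, the calculation arrives at a reaction energy of -33.5 kcal/mol at B3LYP-D3(BJ)/def2-SVP in the gas phase, in electronic energy, between the separate, relaxed molecules of the two sides. The single points in the same order supply a reaction energy of -26.1 kcal/mol at B3LYP/def2-SVP//B3LYP-D3(BJ)/def2-SVP in the gas phase, in electronic energy, between the separate, relaxed molecules of the two sides, then a reaction energy of -40.8 kcal/mol at PBE0-D3(BJ)/def2-SVP//B3LYP-D3(BJ)/def2-SVP in the gas phase, in electronic energy, between the separate, relaxed molecules of the two sides. They close with a reaction energy of -39.5 kcal/mol at M06-2X/6-311+G(d,p)//B3LYP-D3(BJ)/def2-SVP in the gas phase, in electronic energy, between the separate, relaxed molecules of the two sides and a reaction energy of -39.3 kcal/mol at ωB97M-V/def2-TZVP//B3LYP-D3(BJ)/def2-SVP in the gas phase, in electronic energy, between the separate, relaxed molecules of the two sides.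

How far does each barrier lie from the one at the level of the geometry? For the dispersion term, at B3LYP-D3(BJ)/def2-SVP, in electronic energy, the D3(BJ) dispersion term lowers the barrier, counted from the separated molecules, by 8.9 kcal/mol. Then, in electronic energy in the gas phase, the change from B3LYP-D3(BJ)/def2-SVP to PBE0-D3(BJ)/def2-SVP//B3LYP-D3(BJ)/def2-SVP lowers the barrier, counted from the separated molecules, by 1.2 kcal/mol. Next, in electronic energy in the gas phase, the change from B3LYP-D3(BJ)/def2-SVP to M06-2X/6-311+G(d,p)//B3LYP-D3(BJ)/def2-SVP raises the barrier, counted from the separated molecules, by 3.2 kcal/mol. Finally, in electronic energy in the gas phase, the change from B3LYP-D3(BJ)/def2-SVP to ωB97M-V/def2-TZVP//B3LYP-D3(BJ)/def2-SVP raises the barrier, counted from the separated molecules, by 4.6 kcal/mol.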